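How high is the barrier when the fluorophenyl nitrile oxide adds to one arm of this substrate, and what does the transition state look like?

Look at what sits on the reacting atoms in `[CH2:5]=[CH:2]CO[C@@H]1[C@@H](OCC=C)[C@H](c2ccccc2)O[C@H]2[C@H]1O[C@@H](OC2)c1ccccc1.[N+:9]([O-:7])#[C:8]c1ccc(F)cc1>>O(C[C@H:2]1[O:7][N:9]=[C:8]([CH2:5]1)c1ccc(cc1)F)[C@@H]1[C@H]([C@@H](O[C@@H]2CO[C@H](O[C@H]21)c1ccccc1)c1ccccc1)OCC=C`. C5 is a terminal methylene carbon, double-bonded to C2. C2 carries one hydrogen and a methylene group, and that group ends in an ether oxygen on the ring. In the other reactant, C8 bears the fluorophenyl ring and is triply bonded to N9, which carries O7. A second allyl ether arm sits on the neighbouring ring carbon and stands unchanged in the product.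

The reaction is a cycloaddition of a nitrile oxide to a terminal alkene.

Two bonds form, C5-C8 and C2-O7. C5-C2 falls to a single bond, and C8-N9 falls from a triple to a double bond. The product carries a new five-membered ring holding one oxygen and one nitrogen.

The forecaster had the structures, the changing bonds, the method and what was asked, but no number. The forecaster reasoned that the alkene was unactivated and that the nitrile oxide would have to bend at C8 and at nitrogen. The forecaster expected the barrier to come mainly from this bending. It also expected the phenyl rings and ether oxygens of the large substrate to touch the incoming nitrile oxide and lower the transition state. The forecaster expected C5-C8 to be the shorter forming bond, since C8 would attack the open terminal carbon. It reasoned that the carbon-oxygen bond would be longer and weaker, since the oxygen would approach the substituted carbon. The origin of both geometries and energies is OrbMol v2, which is a neural network potential. The potential was trained to match ωB97M-V/def2-TZVPD. A small network trained on similar steps at the potential's target DFT level corrected both geometries and energies.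

Now the geometry. In the calculation, the saddle point shows 2.18 Å for C5-C8 and 2.29 Å for C2-O7 at the transition state. The forecast of 2.24 Å for C5-C8 turned out 0.06 Å too long. Turning to the other forming bond, the forecast of 2.40 Å for C2-O7 ended up 0.11 Å too long.

Lengths are one measure of a bond, and bond orders are another. GFN2-xTB yielded the Wiberg bond orders and the charges. The forming bonds stand at a bond order of 0.26 for C5-C8 at the transition state and a bond order of 0.18 for C2-O7. Beside them stand a bond order of 1.71 for C5-C2, a bond order of 2.07 for C8-N9 and a bond order of 1.38 for N9-O7.

Which partner gives up charge? The substrate has given up electron density at the saddle point, and the fluorophenyl nitrile oxide has taken up electron density at the transition state.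

Now for the height of the step. Energies are gas-phase electronic energy, measured from the isolated molecules. The computation finds a barrier that comes to 7.7 kcal/mol. The blind guess of 9.5 kcal/mol for the barrier lay 1.8 kcal/mol too high. The step as a whole comes with a reaction energy of -54.6 kcal/mol between the isolated, relaxed molecules of both sides. One initial conformer underlies the barrier.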